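`CO[C@H:8]1[CH:6]=[C:9](C(=O)N(C)C)[C:2]1=O`

When the group on C9 of this ring compound is changed from dimethylcarbamoyl to ethoxy, what happens to the ring opening?

The single change sits on C9: `CO[C@H:8]1[CH:6]=[C:9](C(=O)N(C)C)[C:2]1=O` carries a dimethylcarbamoyl group there, joined through its carbonyl carbon, and `CCO[C:9]1=[CH:6][C@H:8](OC)[C:2]1=O` carries an ethoxy group, joined through its oxygen. Everything else is the same in both structures. Each molecule holds a ring of four carbon atoms. Let us walk round it. C2 bears the ketone oxygen and is joined to C8 and C9. C8 carries the methoxy group and is joined to C6, and C6 is double-bonded to C9.

Now read the step off the drawing, which is the same for both members. C2-C8 breaks, and the ring opens. C2-C9 rises to a double bond, C9-C6 drops to a single bond, and C6-C8 rises to a double bond. The varied group therefore stands directly on a reacting atom: C9 breaks no bond of its own, but two of its bonds change order, and it is the neighbour of C2, one end of the breaking bond.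

That leaves three questions. How high is the barrier in each member? How far has the breaking bond come at each transition state? Where does each step end?

Before any energy, the convention: energies are given in electronic energy at ωB97M-V/def2-TZVP//B3LYP-D3(BJ)/def2-SVP in the gas phase, unless something else is named, and a barrier is counted from the reactant at its lowest located minimum. Now the barrier itself: going from the dimethylcarbamoyl member to the ethoxy member raises the barrier in electronic energy above the reactant at its lowest located minimum at ωB97M-V/def2-TZVP//B3LYP-D3(BJ)/def2-SVP in the gas phase by 6.1 kcal/mol, from 23.5 kcal/mol to 29.6 kcal/mol.

Next, the two transition states, where the bond orders are of Wiberg's kind, in the IAO basis, at B3LYP-D3(BJ)/def2-SVP. Take C2-C8, the one bond that breaks as drawn. In the calculation, the share of its change in bond order that C2-C8 has made at the transition state of the dimethylcarbamoyl member, 53%, is smaller than that at the transition state of the ethoxy member, 62%. Placing each saddle point on its path, the transition state of the dimethylcarbamoyl member is central, and the transition state of the ethoxy member is late.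

Where does each step end? The products are the open chains `CO/[CH:8]=[CH:6]/[C:9](=[C:2]=O)C(=O)N(C)C` and `CCO[C:9](=[C:2]=O)/[CH:6]=[CH:8]/OC`, each with C2 double-bonded to both C9 and its oxygen. Comparing the two ends, the reaction energy in electronic energy between the separate, relaxed molecules of the two sides at ωB97M-V/def2-TZVP//B3LYP-D3(BJ)/def2-SVP in the gas phase for the dimethylcarbamoyl member, -5.4 kcal/mol, is lower than that for the ethoxy member, 10.8 kcal/mol.

One further look at the two barriers, taken from the geometry calculation: the barrier in electronic energy above the reactant at its lowest located minimum at B3LYP-D3(BJ)/def2-SVP in the gas phase for the dimethylcarbamoyl member, 20.2 kcal/mol, is lower than that for the ethoxy member, 24.8 kcal/mol.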